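Two bonds have to be made in `CC(=O)/[CH:9]=[N+:2](\C)[CH2-:5].C[Se][CH:4]=[CH2:3]>>C[Se][C@H:4]1[C@@H:9](C(C)=O)[N:2](C)[CH2:5][CH2:3]1`: C9-C4 and C5-C3. What has to give way? Nothing is cut outright: C4-C3 drops to a single bond, and C5-N2 is drawn as a single bond on both sides of the arrow.

Now read the left side with me. What do you see in the partner that holds nitrogen? A chain of three atoms: C9, N2 and C5. C9 carries a hydrogen and an acetyl group, and it is drawn with a double bond to N2. N2 carries a methyl group and a positive formal charge. C5 is a methylene end with a negative formal charge. And the other partner? It is a vinyl group on selenium, and the selenium bears a methyl group as well. C4 is the carbon bonded to selenium, C3 is the terminal methylene carbon, and the two share the double bond.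

Which end goes to which? You can read that off the product. C9 is bonded to C4, so the carbon with the acetyl group and the carbon with selenium become neighbours. C5 is bonded to C3, so the two methylene carbons become neighbours as well. Count round the product and you get a five-membered ring: N2, C5, C3, C4, C9, and back to N2. N2 now has three single bonds, to C5, to C9 and to its methyl group, and the product carries no formal charges. What about the hydrogens? C4 and C9 keep one each, C3 and C5 keep two each, and the product holds every atom of both partners. C4 and C9 are stereocentres as drawn.

Both bonds form in the same step, over one saddle point, and its shape is endo, with the acetyl carbonyl group s-cis to the C9-N2 double bond. How high is that pass?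

Each number in a solvent rests on single points at the gas-phase geometries, in electronic energy at B3LYP-D3(BJ)/def2-SVP, and is set against the gas phase; the barrier is counted from the complex of the two partners; up to 0.5 kcal/mol counts as about the same. Keep the two new bonds, C9-C4 and C5-C3, in view. For this step the calculation finds a barrier of 8.5 kcal/mol in the gas phase. With the conductor-like model, acetonitrile raises the barrier by 0.3 kcal/mol; toluene raises it by 0.2 kcal/mol: both count as about the same as in the gas phase. With SMD, acetonitrile lowers the barrier by 0.1 kcal/mol; toluene lowers it by 0.2 kcal/mol: both count as about the same as in the gas phase. For each solvent the two continuum models, the conductor-like one and SMD, give barriers within 0.5 kcal/mol of each other. The charges are IAO charges. The labelled atoms are, as drawn, C9, N2 and C5 of the three-atom chain and C4 and C3 of the vinyl group, and the bonds that change at them are C9-C4, C5-C3, C4-C3, C9-N2 and C5-N2; the last is drawn single on both sides and changes only in its computed bond order. At the transition state the labelled atoms bear 0.16 e less charge, signs aside, than at the reactant end of the path. Take 100 steps computed alike whose labelled atoms bear over 0.10 e less charge, signs aside, at the transition state: acetonitrile in the conductor-like model lowers the barrier in 31 of them, leaves it about the same in 36 and raises it in 33; this step is among the 36 with about the same barrier; in SMD acetonitrile leaves this step's barrier about the same.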